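The ring where the bonds change has five atoms, three nitrogens from one molecule and two carbons from the other: `COC(=O)[N:5]=[N+:7]=[N-:1].COB(OC)[CH:3]=[CH2:8]>>COB(OC)[C@@H:3]1[N:1]=[N:7][N:5](C(=O)OC)[CH2:8]1`. One partner is methyl azidoformate, an azide whose chain runs N5, N7, N1, with the positive formal charge on N7 and the negative one on the terminal N1. N5, the inner end of that chain, carries a methyl ester group, attached through its carbonyl carbon. The other partner is dimethyl vinylboronate, an alkene with C3 and C8 as its two carbons. C3 bears one hydrogen and the boron atom with its two methoxy groups; C8 is the unsubstituted methylene end, with two hydrogens. Worth keeping straight which end goes where. Two bonds form: N5-C8 joins the nitrogen with the ester group to the methylene end, and N1-C3 joins the terminal nitrogen to the carbon with boron on it. N5-N7 drops to a single bond, and C8-C3 drops to a single bond. The product has one new five-membered ring and no formal charges.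

A card (the numbers of one class's reactions, counted together) of this reaction's class rests on 33 reactions that we have computed ourselves; each is, as drawn, a 1,3-dipolar cycloaddition of an azide to an alkene; without exception they pair an azide with a monosubstituted alkene; the card takes, of each reaction, the path that bonds the substituted carbon of the alkene to the terminal nitrogen of the azide. The level is ωB97M-V/def2-TZVP//B3LYP-D3(BJ)/def2-SVP in the gas phase, the energies are electronic, and a barrier counts from the separated molecules. The barriers on the card centre on a median of 18.4 kcal/mol and, for eight of ten, stay between 16.0 kcal/mol and 23.8 kcal/mol. For a member left out, the estimate by the others' median lies 2.7 kcal/mol from its calculated barrier on the mean; it comes within two kcal/mol for 45% of the members. This reaction's own estimate, made without it, is 18.5 kcal/mol. This reaction's own calculation finds a barrier of 16.2 kcal/mol. Among the card's barriers this one lies inside the span that holds eight of ten. The estimate is 2.3 kcal/mol too high; this miss is about as large as the card's mean error, 2.7 kcal/mol. At the saddle point, in eight of ten of the card's reactions N5-C8 measures between 2.03 Å and 2.17 Å; the card's estimate is 2.11 Å, the calculated length 2.11 Å; in eight of ten of the card's reactions N1-C3 measures between 2.13 Å and 2.25 Å; the card's estimate is 2.19 Å, the calculated length 2.24 Å. N1-C3 is the longer of the two forming bonds in the card's estimate and in the calculation alike.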